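`CO[C:9](C)=[C:7]=O.CC(C)(C)[CH:8]=[O:3]`

Two bonds have to be made: C9-C8 and C7-O3. C9-C7 drops to a single bond, and C8-O3 drops to a single bond. Here is the whole change: `CO[C:9](C)=[C:7]=O.CC(C)(C)[CH:8]=[O:3]>>CO[C@:9]1(C)[C:7](=O)[O:3][C@H:8]1C(C)(C)C`.

Now I read the partners. C9 carries a methoxy group and a methyl group and is double-bonded to C7. C7 also holds its own oxygen, and that carbonyl is still there in the product. C8 carries a hydrogen and a tert-butyl group and is double-bonded to O3. So C9 joins C8 and C7 joins O3, and the atoms C9, C7, O3 and C8 close a four-membered ring. The product has two stereocentres, C9 and C8.

I have the structures. The saddle point and the minima on both sides were optimised at B3LYP-D3(BJ)/def2-SVP. Every other level is a single point on those geometries. How high is the barrier at each level? What reaction energy goes with each? And how large is each shift against the geometry's own level?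

What follows is electronic energy at B3LYP-D3(BJ)/def2-SVP in the gas phase wherever nothing else is named, with each barrier counted from the separated molecules.

I go through the names in order, one functional after another, one basis set after another. I open my page with a barrier in electronic energy above the separated molecules at B3LYP/6-31G(d)//B3LYP-D3(BJ)/def2-SVP in the gas phase that comes to 24.6 kcal/mol. Next I write down a barrier in electronic energy above the separated molecules at B3LYP-D3(BJ)/def2-SVP in the gas phase that comes to 18.2 kcal/mol, my reference for this saddle point. Keeping that name and changing the basis set, I get a barrier in electronic energy above the separated molecules at B3LYP-D3(BJ)/def2-TZVP//B3LYP-D3(BJ)/def2-SVP in the gas phase that comes to 23.1 kcal/mol. Another name brings me to a barrier in electronic energy above the separated molecules at M06-2X/6-311+G(d,p)//B3LYP-D3(BJ)/def2-SVP in the gas phase that comes to 21.8 kcal/mol. The final name carries a barrier in electronic energy above the separated molecules at ωB97X-D/6-311+G(d,p)//B3LYP-D3(BJ)/def2-SVP in the gas phase that comes to 24.6 kcal/mol.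

Now the other end of the step: the four-membered ring against the two starting molecules. I keep the order. My page opens with a reaction energy of -31.8 kcal/mol in electronic energy between the separate, relaxed molecules of the two sides at B3LYP/6-31G(d)//B3LYP-D3(BJ)/def2-SVP in the gas phase. The reference entry is a reaction energy of -38.8 kcal/mol in electronic energy between the separate, relaxed molecules of the two sides at B3LYP-D3(BJ)/def2-SVP in the gas phase. The changed basis set brings a reaction energy of -32.4 kcal/mol in electronic energy between the separate, relaxed molecules of the two sides at B3LYP-D3(BJ)/def2-TZVP//B3LYP-D3(BJ)/def2-SVP in the gas phase. Then I note a reaction energy of -39.1 kcal/mol in electronic energy between the separate, relaxed molecules of the two sides at M06-2X/6-311+G(d,p)//B3LYP-D3(BJ)/def2-SVP in the gas phase. I close this column with a reaction energy of -40.3 kcal/mol in electronic energy between the separate, relaxed molecules of the two sides at ωB97X-D/6-311+G(d,p)//B3LYP-D3(BJ)/def2-SVP in the gas phase.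

That leaves the shifts in the barrier. I take them one at a time, in the same order, and I write each one down before I move on. Set against B3LYP-D3(BJ)/def2-SVP, B3LYP/6-31G(d)//B3LYP-D3(BJ)/def2-SVP raises the barrier, counted from the separated molecules, by 6.3 kcal/mol, both in electronic energy in the gas phase. On to the next name: set against B3LYP-D3(BJ)/def2-SVP, B3LYP-D3(BJ)/def2-TZVP//B3LYP-D3(BJ)/def2-SVP raises the barrier, counted from the separated molecules, by 4.8 kcal/mol, both in electronic energy in the gas phase. Then the third: set against B3LYP-D3(BJ)/def2-SVP, M06-2X/6-311+G(d,p)//B3LYP-D3(BJ)/def2-SVP raises the barrier, counted from the separated molecules, by 3.6 kcal/mol, both in electronic energy in the gas phase. One remains: set against B3LYP-D3(BJ)/def2-SVP, ωB97X-D/6-311+G(d,p)//B3LYP-D3(BJ)/def2-SVP raises the barrier, counted from the separated molecules, by 6.3 kcal/mol, both in electronic energy in the gas phase.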